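Start with what the drawing itself can vouch for: `C/[CH:8]=[CH:3]/[CH:7]=[CH2:6].CCOC(=O)C[CH:5]=[O:4]>>CCOC(=O)C[C@H:5]1[C@H:8](C)[CH:3]=[CH:7][CH2:6][O:4]1`. C8 carries a methyl group, and C6 is a bare methylene end. C5 is the aldehyde carbon, and its neighbouring methylene leads on to the ethyl ester group. O4 is the carbonyl oxygen. Which bonds have to change? C8-C5 and C6-O4 are the new bonds. C3-C7 rises to a double bond, while C8-C3 and C7-C6 each drop to a single bond, and C5-O4 drops to a single bond too. The product holds a six-membered ring with O4 in it, closed through C5, C8, C3, C7 and C6.

The step drawn here, read from left to right, is a hetero-Diels-Alder reaction of a diene with a heterodienophile.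

How hard should this be, judged from the structures alone? The forecaster reasoned that the methyl group on C8 would get in the way of the aldehyde carbon. It reasoned that this orientation would push the barrier up, with the aldehyde carbon meeting the less nucleophilic end of the diene. The ester-bearing chain was thought to make the aldehyde only a slightly better electrophile. With no acid present, the step would have to run on its own intrinsic path. The forecaster expected the step to run downhill, since new single bonds would replace pi bonds. It argued that giving up the strong carbon-oxygen pi bond would reduce the gain, and that lost diene conjugation would reduce it too.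

But a barrier of what, counted from where? Any number needs its terms fixed first: the level is ωB97M-V/def2-TZVP//B3LYP-D3(BJ)/def2-SVP in the gas phase, the energies are given in electronic energy and a barrier is counted from the separated molecules, unless something else is named. On those terms, the calculation finds a 24.9 kcal/mol barrier at ωB97M-V/def2-TZVP//B3LYP-D3(BJ)/def2-SVP in the gas phase, in electronic energy, above the separated molecules. The blind forecast of 29.0 kcal/mol for the barrier in electronic energy above the separated molecules at ωB97M-V/def2-TZVP//B3LYP-D3(BJ)/def2-SVP in the gas phase proved 4.1 kcal/mol too high.

Must the count begin at the separated molecules? The two partners also form a complex, a minimum of its own. The same saddle point carries a 26.2 kcal/mol barrier at ωB97M-V/def2-TZVP//B3LYP-D3(BJ)/def2-SVP in the gas phase, in electronic energy, above the complex of the two partners. How far apart do the two starting points lie at the level of the geometries? Counted from the complex of the two partners the barrier in electronic energy at B3LYP-D3(BJ)/def2-SVP in the gas phase is 4.1 kcal/mol higher than counted from the separated molecules. The depth of the complex is no sharp number here: in a double-zeta basis close partners borrow each other's basis functions, and that lowers both the complex and the transition state by a few kcal/mol against the separated molecules.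

Does the height depend on the functional while the geometries stay fixed? The barrier in electronic energy above the separated molecules in the gas phase, always with the saddle point and the minima on both sides as optimised at B3LYP-D3(BJ)/def2-SVP, comes to 18.3 kcal/mol at B3LYP-D3(BJ)/def2-SVP, 23.6 kcal/mol at M06-2X/6-311+G(d,p), 16.6 kcal/mol at PBE0-D3(BJ)/def2-SVP, 22.0 kcal/mol at ωB97X-D/def2-SVP and 24.9 kcal/mol at ωB97M-V/def2-TZVP. Each functional can then be set against the one that supplied the structures. Taking them one at a time, in electronic energy in the gas phase, the change from B3LYP-D3(BJ)/def2-SVP to M06-2X/6-311+G(d,p)//B3LYP-D3(BJ)/def2-SVP raises the barrier, counted from the separated molecules, by 5.3 kcal/mol. Next, in electronic energy in the gas phase, the change from B3LYP-D3(BJ)/def2-SVP to ωB97X-D/def2-SVP//B3LYP-D3(BJ)/def2-SVP raises the barrier, counted from the separated molecules, by 3.7 kcal/mol. For the remaining one, in electronic energy in the gas phase, the change from B3LYP-D3(BJ)/def2-SVP to PBE0-D3(BJ)/def2-SVP//B3LYP-D3(BJ)/def2-SVP lowers the barrier, counted from the separated molecules, by 1.7 kcal/mol.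

Where does the step lead, once the saddle point is passed? The path ends with a -26.0 kcal/mol reaction energy at ωB97M-V/def2-TZVP//B3LYP-D3(BJ)/def2-SVP in the gas phase, in electronic energy, between the minima at the two ends of the path. The geometry's own level gives a -22.3 kcal/mol reaction energy at B3LYP-D3(BJ)/def2-SVP in the gas phase, in electronic energy, between the minima at the two ends of the path. The other count yields a -27.6 kcal/mol reaction energy at ωB97M-V/def2-TZVP//B3LYP-D3(BJ)/def2-SVP in the gas phase, in electronic energy, between the separate, relaxed molecules of the two sides. The blind forecast of -21.0 kcal/mol for the reaction energy in electronic energy between the separate, relaxed molecules of the two sides at ωB97M-V/def2-TZVP//B3LYP-D3(BJ)/def2-SVP in the gas phase proved 6.6 kcal/mol too high.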